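The reactant `O=[C:1]1[CH2:6][C@@:5](c2cccc(Cl)c2)(C(F)(F)F)[O:9]1` is a four-membered ring made of one oxygen atom and three carbon atoms. C1 is the carbonyl carbon and carries an oxygen outside the ring. C6 is a methylene between C1 and C5. C5 is a quaternary carbon that bears the trifluoromethyl group and the meta-chlorophenyl ring, and O9 joins C5 back to C1. Two ring bonds must break in either direction, and the two directions cut the ring along opposite pairs of sides.

One direction is the loss of carbon dioxide: `O=[C:1]1[CH2:6][C@@:5](c2cccc(Cl)c2)(C(F)(F)F)[O:9]1>>O=[C:1]=[O:9].FC(F)(F)[C:5](c1cccc(Cl)c1)=[CH2:6]`. Here C6-C1 and C5-O9 break, C6-C5 rises to a double bond and O9-C1 rises to a double bond. The other direction is the loss of a ketene: `O=[C:1]1[CH2:6][C@@:5](c2cccc(Cl)c2)(C(F)(F)F)[O:9]1>>O=[C:1]=[CH2:6].FC(F)(F)[C:5](c1cccc(Cl)c1)=[O:9]`. Here C6-C5 and O9-C1 break, C6-C1 rises to a double bond and C5-O9 rises to a double bond. C5 ends as a ketone carbon that still bears both groups.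

The forecaster reasoned that the groups on C5 would decide between the two paths through the pattern of charge that each could tolerate. The forecaster pictured C5-O9 breaking at the head of the loss of carbon dioxide, and it judged that positive character on C5 would be costly beside the trifluoromethyl group. It reasoned that the meta chlorine would drain the ring and give C5 little support. The forecaster pictured O9-C1 breaking at the head of the loss of a ketene, and it reasoned that an alkoxide-like O9 would be well stabilised by the same groups on C5. It argued that the charge pattern of this path would suit the substituents far better. The forecaster expected that the loss of a ketene path would have the lower barrier, and it guessed a definite gap between the two barriers.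

Unless something else is named, an energy here is an electronic energy at ωB97M-V/def2-TZVP on geometries from B3LYP-D3(BJ)/def2-SVP in the gas phase, and a barrier is counted from the reactant at its lowest located minimum. On the order of the two barriers: the blind forecast that the loss of a ketene path would have the lower barrier does not hold: the barrier in electronic energy above the reactant at its lowest located minimum at ωB97M-V/def2-TZVP//B3LYP-D3(BJ)/def2-SVP in the gas phase on the loss of carbon dioxide path, 46.5 kcal/mol, is lower than that on the loss of a ketene path, 58.2 kcal/mol. The blind forecast of 4.0 kcal/mol for the gap by which the loss of a ketene path would lie below the other, both barriers taken in electronic energy above the reactant at its lowest located minimum at ωB97M-V/def2-TZVP//B3LYP-D3(BJ)/def2-SVP in the gas phase, came out 15.7 kcal/mol too large.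

Each path can now be followed to its saddle point. The bond orders are of Wiberg's kind, in the IAO basis, at B3LYP-D3(BJ)/def2-SVP. For the breaking bonds, the optimised structure has 1.73 Å for C6-C1 and 2.22 Å for C5-O9 at the transition state of the loss of carbon dioxide path. C5-O9 is further along than C6-C1 at the transition state of the loss of carbon dioxide path. The ketene route has 2.17 Å for C6-C5 and 1.87 Å for O9-C1 at the transition state of the loss of a ketene path. At the transition state of the loss of a ketene path, O9-C1 and C6-C5 are about equally far along. The forecaster's guess that O9-C1 would lead on this path is not borne out.

With both saddle points in view, the loss of carbon dioxide path is favoured over the loss of a ketene path, of the paths computed. The barrier in electronic energy above the reactant at its lowest located minimum at ωB97M-V/def2-TZVP//B3LYP-D3(BJ)/def2-SVP in the gas phase of the loss of carbon dioxide path lies 11.7 kcal/mol below that of the loss of a ketene path.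

How far have the breaking bonds come overall? The mean share of their change in bond order that the two breaking bonds have made at the transition state of the loss of a ketene path, 63%, and that at the transition state of the loss of carbon dioxide path, 59%, are about the same. And how evenly do they break? The synchronicity at the transition state of the loss of a ketene path, 0.99, is larger than that at the transition state of the loss of carbon dioxide path, 0.60. On position along each path, the transition state of the loss of carbon dioxide path is central, and the transition state of the loss of a ketene path is late.

The two sides of each reaction can also be compared once the molecules have separated. The reaction energy in electronic energy between the separate, relaxed molecules of the two sides at ωB97M-V/def2-TZVP//B3LYP-D3(BJ)/def2-SVP in the gas phase on the loss of a ketene path, 32.3 kcal/mol, is higher than that on the loss of carbon dioxide path, -9.2 kcal/mol. A last comparison takes the barriers at the level that supplied the geometries. The barrier in electronic energy above the reactant at its lowest located minimum at B3LYP-D3(BJ)/def2-SVP in the gas phase on the loss of carbon dioxide path, 38.5 kcal/mol, is lower than that on the loss of a ketene path, 53.1 kcal/mol.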